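`O=[N+]([O-])c1ccc([C:4]#[N+:6][O-:5])cc1.FC(F)(F)[C:3]#[CH:9]`

The ring of reacting atoms at the saddle point of this step has five members: C4, N6, O5, C3 and C9. The whole reaction is `O=[N+]([O-])c1ccc([C:4]#[N+:6][O-:5])cc1.FC(F)(F)[C:3]#[CH:9]>>O=[N+]([O-])c1ccc(-[c:4]2[n:6][o:5][c:3](C(F)(F)F)[cH:9]2)cc1`. The step drawn here, read from left to right, is a 1,3-dipolar cycloaddition of a nitrile oxide to an alkyne.

In the left-hand molecule a benzene ring carries a nitro group and, para to it, the unit of C4, N6 and O5: C4 is triple-bonded to N6, N6 bears a formal positive charge, and O5, singly bonded to N6, bears a formal negative charge. The partner is a terminal alkyne: C3 carries the trifluoromethyl group, C9 carries a hydrogen, and a triple bond joins the two. Two bonds form, C4-C9 and O5-C3, and each joins one molecule to the other. C4 and O5 are the ends of the three-atom unit, and C9 and C3 are the ends of the triple bond, so a new ring closes. In the product this ring has five atoms; the benzene ring stays on C4, the trifluoromethyl group stays on C3 next to O5, and the hydrogen stays on C9 next to C4.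

How high is the saddle point above the two separated molecules, and how far does that number differ from level to level? How much energy lies between the two sides of the step?

The saddle point and the minima on both sides were optimised at B3LYP-D3(BJ)/def2-SVP, and every other level named below is a single point on those geometries. The setting, unless another is named: electronic energy, B3LYP-D3(BJ)/def2-SVP, the gas phase, with a barrier measured from the separated molecules. The optimised structures give a barrier that comes to 9.6 kcal/mol in electronic energy above the separated molecules at B3LYP-D3(BJ)/def2-SVP in the gas phase. A single point on them yields a barrier that comes to 13.2 kcal/mol in electronic energy above the separated molecules at B3LYP/6-31G(d)//B3LYP-D3(BJ)/def2-SVP in the gas phase. The next single point gives a barrier that comes to 11.6 kcal/mol in electronic energy above the separated molecules at PBE0-D3(BJ)/def2-TZVP//B3LYP-D3(BJ)/def2-SVP in the gas phase. The third single point returns a barrier that comes to 13.1 kcal/mol in electronic energy above the separated molecules at ωB97X-D/def2-SVP//B3LYP-D3(BJ)/def2-SVP in the gas phase.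

Now the two sides of the step, taken in the same sequence of levels. The optimised structures give a reaction energy of -83.5 kcal/mol in electronic energy between the separate, relaxed molecules of the two sides at B3LYP-D3(BJ)/def2-SVP in the gas phase. The single points then yield, in turn, a reaction energy of -81.4 kcal/mol in electronic energy between the separate, relaxed molecules of the two sides at B3LYP/6-31G(d)//B3LYP-D3(BJ)/def2-SVP in the gas phase. The next entry in the sequence is a reaction energy of -87.1 kcal/mol in electronic energy between the separate, relaxed molecules of the two sides at PBE0-D3(BJ)/def2-TZVP//B3LYP-D3(BJ)/def2-SVP in the gas phase. The third single point returns a reaction energy of -90.0 kcal/mol in electronic energy between the separate, relaxed molecules of the two sides at ωB97X-D/def2-SVP//B3LYP-D3(BJ)/def2-SVP in the gas phase.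

What remains is the difference of each barrier from the one at the level of the geometry, again level by level. From B3LYP-D3(BJ)/def2-SVP to B3LYP/6-31G(d)//B3LYP-D3(BJ)/def2-SVP the barrier, counted from the separated molecules, rises by 3.6 kcal/mol; both barriers are in electronic energy in the gas phase. Next, from B3LYP-D3(BJ)/def2-SVP to PBE0-D3(BJ)/def2-TZVP//B3LYP-D3(BJ)/def2-SVP the barrier, counted from the separated molecules, rises by 2.0 kcal/mol; both barriers are in electronic energy in the gas phase. Finally, from B3LYP-D3(BJ)/def2-SVP to ωB97X-D/def2-SVP//B3LYP-D3(BJ)/def2-SVP the barrier, counted from the separated molecules, rises by 3.5 kcal/mol; both barriers are in electronic energy in the gas phase.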